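`C=[C:5](/[CH:4]=[CH:8]\C)[CH2:3][NH2:2]`

Which bonds have to be made and broken here: C8-H2, N2-H2, C3-C5? Read them off the reaction as drawn: `C=[C:5](/[CH:4]=[CH:8]\C)[CH2:3][NH2:2]>>[NH:2]=[CH2:3].C=[C:5]=[CH:4][CH2:8]C`. The steps classed with this one are steps that start from one molecule, taken from two public data sets and computed anew; they share one pattern of bonds with it: a carbon-hydrogen bond forms, a carbon-carbon bond breaks, a hydrogen-nitrogen bond breaks, a carbon-carbon single bond becomes a double bond, a carbon-nitrogen single bond becomes a double bond and a carbon-carbon double bond becomes a single bond. Of a structure only the changing bonds, and which of them have an atom in common, decide on membership; 10 non-hydrogen atoms is the largest member's size.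

What is the starting molecule? You are looking at a primary amine on a conjugated diene. C3 is a methylene carbon that carries N2, and N2 bears H2 and a second hydrogen. C5 carries C3, C4 and a terminal methylene group. C4 bears one hydrogen and is joined by its double bond to C8, which bears a methyl group and one hydrogen. Where does H2 go? It passes from nitrogen to carbon: N2-H2 breaks and C8-H2 forms. C3-C5 breaks as well, and that separates the aminomethyl carbon from the diene. C3-N2 rises to a double bond, C5-C4 rises to a double bond, and C4-C8 drops to a single bond. At the saddle point the reacting atoms form a ring of six atoms. And what comes out? You get two molecules: methanimine, made of N2 and C3, and an allene with C5 at its centre, whose C4 now carries an ethyl group built on C8.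

Counted from the minimum at the reactant end of the path: electronic energies, gas phase, geometries from B3LYP-D3(BJ)/def2-SVP throughout. From B3LYP/def2-SVP to B3LYP-D3(BJ)/def2-SVP this step's barrier goes from 59.1 kcal/mol to 58.1 kcal/mol: by -1.0 kcal/mol. Among the 62 steps of its class computed alike the median move is -0.8 kcal/mol; between -1.5 kcal/mol and -0.2 kcal/mol lie eight of ten: this step lies inside that span. In eight of ten or more of these steps the class's median, added to the barrier at B3LYP/def2-SVP, gave the barrier at B3LYP-D3(BJ)/def2-SVP to within 0.7 kcal/mol: on a next step of the class computed alike allow for that much. This step's own barriers, 59.1 kcal/mol at B3LYP/def2-SVP and 58.1 kcal/mol at B3LYP-D3(BJ)/def2-SVP, differ by 1.0 kcal/mol; the sum with the median, 58.3 kcal/mol, is 0.2 kcal/mol off, within the allowance. This step belongs to the 62 steps counted.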